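Question: what happens to the bonds and to the energy along the path of `C[C:7](C)=[S+:6][O-:1].C[C:2]#[C:3]c1ccccn1>>C[C:7]1(C)[S:6][O:1][C:2](C)=[C:3]1c1ccccn1`, and where does the transition state lie?

Answer. Two bonds have to be made: C7-C3 forms and O1-C2 forms. No bond in the drawing breaks. C7-S6 drops to a single bond, and C3-C2, a triple bond on the left, drops to a double bond. The step drawn here, read from left to right, is a 1,3-dipolar cycloaddition of a sulfine (a thiocarbonyl oxide) to an alkyne.

The structures give the layout. In the sulfine, C7 carries two methyl groups and is double-bonded to S6; S6 bears a formal positive charge, and O1, bonded to S6, bears a formal negative charge. In the alkyne, C2 carries a methyl group and C3 carries a pyridine ring, joined through the ring carbon next to the ring nitrogen. The two ends of the chain C7, S6, O1 are the atoms that take up the alkyne carbons: C7 goes to C3, the carbon with the pyridine ring, and O1 goes to C2, the carbon with the methyl group. The drawn product has a five-membered ring of C7, S6, O1, C2 and C3 and no formal charges, with the two methyl groups on C7 and the double bond between C2 and C3.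

Three things are open. How high is the barrier? Where on the path does the transition state lie? Do the two new bonds change together or one after the other?

Two conventions apply to the answer. The level is B3LYP-D3(BJ)/def2-SVP in the gas phase and the energies are given in electronic energy, unless something else is named; a barrier is counted from the complex of the two partners. Bond orders are Wiberg bond orders in the IAO basis and charges are IAO charges.

Along the path, the quantities to look at are the separation of C7 from C3 and of O1 from C2, with the bond order of each pair. In the calculation, at 25% of the stretch of the path in which the bonds change the electronic energy at B3LYP-D3(BJ)/def2-SVP in the gas phase is 20.0 kcal/mol above the complex of the two partners, with C7-C3 at 2.50 Å (bond order 0.15), O1-C2 at 2.14 Å (0.22).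

The next place to look at is the transition state. On this path, the transition state comes at 37% of the stretch of the path in which the bonds change. Judged by how far the bond changes have come, the transition state is early. The calculation gives a barrier of 22.1 kcal/mol in electronic energy above the complex of the two partners at B3LYP-D3(BJ)/def2-SVP in the gas phase. Beside it stands a barrier of 29.1 kcal/mol in electronic energy above the complex of the two partners at ωB97M-V/def2-TZVP//B3LYP-D3(BJ)/def2-SVP in the gas phase. As for the profile as a whole, the path runs in one stage.

Now the two new bonds, each measured against its own change. C7-C3 reaches half of its change at 52% of the stretch of the path in which the bonds change, and O1-C2 reaches half of its change at 48% of that stretch.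

The same two pairs of atoms are worth a last look, at a point beyond the saddle point. At 74% of the stretch of the path in which the bonds change the electronic energy at B3LYP-D3(BJ)/def2-SVP in the gas phase is 7.2 kcal/mol below the complex of the two partners, with C7-C3 at 1.92 Å (bond order 0.76), O1-C2 at 1.50 Å (0.92). At 74% of that stretch the path is not yet at its end: the energy there lies 41.2 kcal/mol above the minimum at the product end of the path. The step has a reaction energy in electronic energy between the minima at the two ends of the path at B3LYP-D3(BJ)/def2-SVP in the gas phase that comes to -48.4 kcal/mol. A basis as small as def2-SVP describes oxidised sulfur poorly. This step's reaction energy is better taken from ωB97M-V/def2-TZVP, which on the same geometries gives -41.3 kcal/mol.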